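Look at the two partners as drawn, and start with what sits on the atoms that will react. In the small partner, `[CH:2]#[N+:9][NH-:1]`, you have a chain of three atoms. C2 stands at one end and carries one hydrogen, and a triple bond joins it to N9. N9 in the middle bears the formal positive charge. N1 at the other end carries one hydrogen and the formal negative charge. Neither end of this chain has any carbon substituent.

Now the other partner, `COC[C:4]1=[CH:7]CCC1`. Here you see a five-membered carbon ring with one double bond, the one between C4 and C7. C4 carries a methoxymethyl group and has no hydrogen, whereas C7 carries one hydrogen. Each of these two carbons is also tied to a ring methylene group.

The product as drawn is `COC[C@@:4]12CCC[C@@H:7]1[NH:1][N:9]=[CH:2]2`. Read off what has happened to the connections. Two bonds form, C2-C4 and N1-C7, and C4-C7 drops to a single bond. A second five-membered ring now stands fused to the carbon ring, and you can walk round it through C2, C4, C7, N1 and N9. In this product C2 and N9 are joined by a double bond. C4 has four carbon neighbours and still holds its methoxymethyl group, while C7, C2 and N1 each hold their hydrogen.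

As drawn, from left to right, this step is a 1,3-dipolar cycloaddition of a nitrile imine to an alkene.

You need two conventions for the numbers. What follows is electronic energy at B3LYP-D3(BJ)/def2-SVP in the gas phase, with each barrier counted from the complex of the two partners, wherever nothing else is named. Bond orders are Wiberg bond orders in the IAO basis and charges are IAO charges.

Now keep your eye on two pairs of atoms, C2 with C4 and N1 with C7. Once 3% of the stretch of the path in which the bonds change lies behind, the electronic energy at B3LYP-D3(BJ)/def2-SVP in the gas phase has come to 7.2 kcal/mol above the complex of the two partners; C2-C4 measures 2.63 Å (bond order 0.06), N1-C7 measures 2.69 Å (0.06).

Where does the transition state lie? The transition state is reached at 29% of the stretch of the path in which the bonds change.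

How high is it? The calculation gives a barrier of 10.6 kcal/mol at B3LYP-D3(BJ)/def2-SVP in the gas phase, in electronic energy, above the complex of the two partners. Recomputed on the same geometries, the climb comes out as a barrier of 12.2 kcal/mol at ωB97M-V/def2-TZVP//B3LYP-D3(BJ)/def2-SVP in the gas phase, in electronic energy, above the complex of the two partners.

How far have the two forming bonds come at that point? At the transition state the two forming bonds stand, on average, at 23% of their change in bond order; under 40% counts as early and over 60% as late, so it is early; the per cent of the stretch measures something else, the place on the way. Along the path the bonds change in one stage.

Go on along the path and return to the same two pairs, C2 with C4 and N1 with C7. Once 74% of the stretch of the path in which the bonds change lies behind, the electronic energy at B3LYP-D3(BJ)/def2-SVP in the gas phase has come to 17.7 kcal/mol below the complex of the two partners; C2-C4 measures 1.73 Å (bond order 0.84), N1-C7 measures 2.03 Å (0.70).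

The path goes on beyond the point at 74% of that stretch: the energy there is still 38.3 kcal/mol above the minimum at the product end of the path. The step as a whole carries a -56.0 kcal/mol reaction energy at B3LYP-D3(BJ)/def2-SVP in the gas phase, in electronic energy, between the minima at the two ends of the path.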